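In `C/[CH:7]=[N+:2](/C)[O-:6].O=C1OC[CH:4]=[CH:1]1>>C[C@@H:7]1[N:2](C)[O:6][C@@H:1]2C(=O)OC[C@H:4]12`, C7 bears a methyl group and a hydrogen and is double-bonded to N2. N2 carries the formal positive charge, a second methyl group and O6, which carries the formal negative charge. In the other partner, C1 and C4 are the two alkene carbons of a five-membered lactone ring: C1 stands next to the carbonyl carbon, and C4 stands next to the ring methylene group. The step drawn here, read from left to right, is a 1,3-dipolar cycloaddition of a nitrone to an alkene. The drawn product has two new bonds, C7-C4 and O6-C1, and a new five-membered ring of C7, N2, O6, C1 and C4, fused to the lactone. C7-N2 drops to a single bond, and so does C4-C1.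

The forecaster reasoned that the nitrone would be a fairly electron-rich dipole and that conjugation with the carbonyl group would make the alkene electron-poor. The forecaster concluded that this pairing should give a barrier below that of an unactivated alkene. The forecaster reasoned that trading two pi systems for two new sigma bonds should release energy. The forecaster thought that the lost delocalisation of the nitrone and the cost of a fused bicyclic product should offset part of that gain.

The first question is how high the barrier stands. Unless something else is named, barriers are counted from the separated molecules and given in electronic energy, in the gas phase, at ωB97M-V/def2-TZVP//B3LYP-D3(BJ)/def2-SVP. The transition state computed for this step is the exo one; the endo one lies lower in energy. For this step the calculation gives a 17.3 kcal/mol barrier at ωB97M-V/def2-TZVP//B3LYP-D3(BJ)/def2-SVP in the gas phase, in electronic energy, above the separated molecules. The blind forecast of 16.0 kcal/mol for the barrier in electronic energy above the separated molecules at ωB97M-V/def2-TZVP//B3LYP-D3(BJ)/def2-SVP in the gas phase was 1.3 kcal/mol too low, which counts as a hit.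

The kind of energy comes next. With zero-point energy included, the step has a 19.1 kcal/mol barrier at ωB97M-V/def2-TZVP//B3LYP-D3(BJ)/def2-SVP in the gas phase, in electronic energy with zero-point energy, above the separated molecules. The enthalpy count yields an 18.3 kcal/mol barrier at ωB97M-V/def2-TZVP//B3LYP-D3(BJ)/def2-SVP in the gas phase, in enthalpy, above the separated molecules. Passing to free energy gives a 32.6 kcal/mol barrier at ωB97M-V/def2-TZVP//B3LYP-D3(BJ)/def2-SVP in the gas phase, in free energy (harmonic, 1 atm), above the separated molecules. The treatment of low modes after Grimme gives each vibration an entropy between that of a harmonic oscillator and that of a free rotor, closer to the rotor the softer the vibration, while zero-point energy and enthalpy stay harmonic. That treatment yields a 32.8 kcal/mol barrier at ωB97M-V/def2-TZVP//B3LYP-D3(BJ)/def2-SVP in the gas phase, in free energy (low modes after Grimme, 1 atm), above the separated molecules. A change of standard state gives a 30.9 kcal/mol barrier at ωB97M-V/def2-TZVP//B3LYP-D3(BJ)/def2-SVP in the gas phase, in free energy (low modes after Grimme, 1 M), above the separated molecules. The harmonic counterpart is a 30.7 kcal/mol barrier at ωB97M-V/def2-TZVP//B3LYP-D3(BJ)/def2-SVP in the gas phase, in free energy (harmonic, 1 M), above the separated molecules.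

Every count so far began at the separated molecules. The complex of the two partners is a second starting point. From there the step has a 20.9 kcal/mol barrier at ωB97M-V/def2-TZVP//B3LYP-D3(BJ)/def2-SVP in the gas phase, in electronic energy, above the complex of the two partners. Beside it stands a 24.1 kcal/mol barrier at ωB97M-V/def2-TZVP//B3LYP-D3(BJ)/def2-SVP in the gas phase, in free energy (low modes after Grimme, 1 atm), above the complex of the two partners.

The last question is where the step leads. The path ends with a -20.5 kcal/mol reaction energy at ωB97M-V/def2-TZVP//B3LYP-D3(BJ)/def2-SVP in the gas phase, in electronic energy, between the minima at the two ends of the path. The same path also carries a -14.6 kcal/mol reaction energy at B3LYP-D3(BJ)/def2-SVP in the gas phase, in electronic energy, between the minima at the two ends of the path. The calculation also records a -27.0 kcal/mol reaction energy at ωB97M-V/def2-TZVP//B3LYP-D3(BJ)/def2-SVP in the gas phase, in electronic energy, between the separate, relaxed molecules of the two sides. The blind forecast of -33.0 kcal/mol for the reaction energy in electronic energy between the separate, relaxed molecules of the two sides at ωB97M-V/def2-TZVP//B3LYP-D3(BJ)/def2-SVP in the gas phase was 6.0 kcal/mol too low.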